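Start at the reactant end of the path, with the two molecules as drawn: `CN(C)C(=O)[CH:1]=[N+:3]=[N-:4].c1coc(C[C:6]#[CH:8])n1>>CN(C)C(=O)[C@H:1]1[N:3]=[N:4][CH:8]=[C:6]1Cc1ncco1`. The step drawn here, read from left to right, is a 1,3-dipolar cycloaddition of a diazo compound to an alkyne.

On the left stands `CN(C)C(=O)[CH:1]=[N+:3]=[N-:4]`. C1 carries one hydrogen and the dimethylamide group, and it is joined to N3, which is joined to the end nitrogen N4. The other molecule is `[CH:8]#[C:6]Cc1ncco1`, a terminal alkyne: C8 is the carbon that bears the hydrogen and C6 is the inner carbon. A methylene group links C6 to a five-membered ring holding one oxygen and one nitrogen, and that ring is drawn alike on both sides of the arrow.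

Reading across the arrow, two new bonds are needed. C1-C6 forms, N4-C8 forms, and the chain of C1, N3 and N4 closes with C8 and C6 into a ring of five atoms. N4 pairs with C8, the carbon with the hydrogen, and C1 pairs with C6, the carbon with the methylene group. That is the regiochemistry as drawn: in the product the methylene group stands on the ring carbon next to C1. The drawing also tells what becomes of the old bonds. C1-N3, double on the left, drops to a single bond, and C6-C8 is a triple bond on the left and a double bond on the right. C1 is a stereocentre in the product as drawn.

Two conventions hold for everything below. What follows is electronic energy at B3LYP-D3(BJ)/def2-SVP in the gas phase, with each barrier counted from the complex of the two partners, wherever nothing else is named. By bond order is meant the Wiberg bond order in the IAO basis, by charge the IAO charge.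

Now take the two gaps that must close, C1-C6 and N4-C8. 2% into the stretch of the path in which the bonds change, the electronic energy at B3LYP-D3(BJ)/def2-SVP in the gas phase stands at 12.4 kcal/mol above the complex of the two partners; C1-C6 is 2.62 Å long (bond order 0.06), N4-C8 is 2.50 Å long (0.07).

What a synthetic chemist wants from any path is the top of it. Where does the transition state lie? The transition state is reached at 33% of the stretch of the path in which the bonds change. And how high is it? The calculation gives a barrier of 21.6 kcal/mol above the complex of the two partners, in electronic energy at B3LYP-D3(BJ)/def2-SVP in the gas phase. Beside it stands a barrier of 24.2 kcal/mol above the complex of the two partners, in electronic energy at ωB97M-V/def2-TZVP//B3LYP-D3(BJ)/def2-SVP in the gas phase. How far have the two forming bonds come at that point? The two forming bonds have made 28% of their change in bond order at the transition state, on average: by that measure (under 40% early, over 60% late) it is early; where it lies on the way, in per cent of the stretch, is another measure. Along the path the bonds change in one stage.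

Past the top, the bonds to look at are again C1-C6 and N4-C8. 73% into the stretch of the path in which the bonds change, the electronic energy at B3LYP-D3(BJ)/def2-SVP in the gas phase stands at 6.2 kcal/mol below the complex of the two partners; C1-C6 is 1.80 Å long (bond order 0.82), N4-C8 is 1.81 Å long (0.81). The path goes on beyond the point at 73% of that stretch: the energy there is still 39.7 kcal/mol above the minimum at the product end of the path. The calculation assigns the step a -45.9 kcal/mol reaction energy between the minima at the two ends of the path, in electronic energy at B3LYP-D3(BJ)/def2-SVP in the gas phase.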